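In `C=C[N:6]=[N+:4]=[N-:2].c1cc(C[C:3]#[CH:1])co1>>C=C[n:6]1[n:4][n:2][cH:1][c:3]1Cc1ccoc1`, the groups at the reacting atoms can be read off the drawing: a vinyl group stands on N6 of the azide, a hydrogen stands on C1 of the alkyne, and a methylene group on C3 links the alkyne to a furan ring. The step drawn here, read from left to right, is a 1,3-dipolar cycloaddition of an azide to an alkyne. The left side holds two separate molecules. The first, `C=C[N:6]=[N+:4]=[N-:2]`, is a vinyl azide: a chain of three nitrogen atoms, N6, N4 and N2, drawn with a positive formal charge on N4 and a negative one on N2. The second, `[CH:1]#[C:3]Cc1ccoc1`, is a terminal alkyne. The right side holds one molecule, `C=C[n:6]1[n:4][n:2][cH:1][c:3]1Cc1ccoc1`, a triazole whose five-membered ring contains three nitrogen atoms and two carbon atoms. Two bonds are new on the product side: N6-C3 forms between the vinyl-bearing nitrogen and the methylene-bearing carbon, and N2-C1 forms between the end nitrogen of the azide chain and the hydrogen-bearing carbon. No bond is drawn as broken, and each pair of atoms bonded on the left stays bonded on the right. C3-C1 is a triple bond on the left and a ring bond on the right. N6-N4 and N4-N2 are double bonds on the left and ring bonds on the right. For both reaction energies the reactant side's energy is taken off the product side's: a difference between the separate, relaxed molecules of the two sides; the class is one in which two molecules become one; a single level serves throughout, B3LYP-D3(BJ)/def2-SVP in the gas phase, for geometries and harmonic frequencies too. This step's reaction energy: -72.8 kcal/mol in electronic energy, -67.8 kcal/mol with zero-point energy; the correction is +5.0 kcal/mol. Every vibration keeps some energy even at absolute zero, its zero-point energy; two molecules end as one, so free motion has turned into further vibrations, and the product side holds more zero-point energy. Across all classes, over 22,029 computed steps in which two molecules become one (none larger than 28 non-hydrogen atoms), around a median of +4.5 kcal/mol, four in five of the corrections lie from +3.4 kcal/mol to +5.6 kcal/mol; without a class to go by, the estimate is the electronic reaction energy plus 4.5 kcal/mol, give or take 1.1 kcal/mol. That count is mostly of cycloadditions, though, and a whole class of any kind can lie outside its margin. +4.9 kcal/mol is the median correction of 427 counted steps of this one class; four in five of them lie from +4.3 kcal/mol to +5.3 kcal/mol; this step's own correction lies inside that range. To estimate the reaction energy with zero-point energy of a further step of this class, add 4.9 kcal/mol to its electronic reaction energy and allow 0.6 kcal/mol, as far as that range reaches from the median; it is the correction's spread that the margin measures: how accurate the reaction energy is at this level is another matter. On this step, by the count of molecules alone, -72.8 kcal/mol plus 4.5 kcal/mol gives -68.3 kcal/mol, 0.5 kcal/mol from the computed -67.8 kcal/mol: inside the count's margin of 1.1 kcal/mol. By the class's rule the estimate is -72.8 kcal/mol plus 4.9 kcal/mol, or -67.9 kcal/mol: a gap of 0.1 kcal/mol to the computed -67.8 kcal/mol, inside that rule's margin of 0.6 kcal/mol; the nearer estimate is the class's.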